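Look with me at the reactant, `Fc1cccc([C@@H:7]2[CH:6]=[CH:4][O:5]2)c1`. What sits on the reacting atoms? C7 carries one hydrogen and a benzene ring, and that benzene ring bears a fluorine meta to the carbon attached to C7. C6 and C4 each carry one hydrogen and share a double bond. O5 is joined to C4 on one side and to C7 on the other. The ring as drawn has four members.

Now you see the whole step: `Fc1cccc([C@@H:7]2[CH:6]=[CH:4][O:5]2)c1>>Fc1cccc(/[CH:7]=[CH:6]\[CH:4]=[O:5])c1`. As drawn, from left to right, this step is a four-electron ring opening of a 2H-oxete. Go through the bonds as drawn. O5-C7 breaks. O5-C4 rises to a double bond. C6-C7 rises to a double bond. C4-C6 drops to a single bond.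

Between these two structures lies the saddle point of the step. How high is it? And when somebody quotes "the barrier", which number do you hear: counted from where, and at which level? Let us fix our terms: energies are given in electronic energy at ωB97M-V/def2-TZVP//B3LYP-D3(BJ)/def2-SVP in the gas phase, unless something else is named, and a barrier is counted from the reactant at its lowest located minimum. For this ring, the calculation finds a 29.5 kcal/mol barrier in electronic energy above the reactant at its lowest located minimum at ωB97M-V/def2-TZVP//B3LYP-D3(BJ)/def2-SVP in the gas phase.

From where else can you count? Start at the end of the path itself, and you have a 29.5 kcal/mol barrier in electronic energy above the minimum at the reactant end of the path at ωB97M-V/def2-TZVP//B3LYP-D3(BJ)/def2-SVP in the gas phase.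

Now keep the geometries and change the level. What does each one give? The barrier in electronic energy above the reactant at its lowest located minimum in the gas phase, always with the saddle point and the minima on both sides as optimised at B3LYP-D3(BJ)/def2-SVP, comes to 24.3 kcal/mol at B3LYP-D3(BJ)/def2-SVP, 24.1 kcal/mol at B3LYP/6-31G(d), 32.5 kcal/mol at M06-2X/def2-TZVP, 27.4 kcal/mol at PBE0-D3(BJ)/def2-TZVP and 29.5 kcal/mol at ωB97M-V/def2-TZVP. What does each move amount to? Set against B3LYP-D3(BJ)/def2-SVP, B3LYP/6-31G(d)//B3LYP-D3(BJ)/def2-SVP moves the barrier, counted from the reactant at its lowest located minimum, by 0.2 kcal/mol, which counts as about the same, both in electronic energy in the gas phase. Next, set against B3LYP-D3(BJ)/def2-SVP, PBE0-D3(BJ)/def2-TZVP//B3LYP-D3(BJ)/def2-SVP raises the barrier, counted from the reactant at its lowest located minimum, by 3.2 kcal/mol, both in electronic energy in the gas phase. And set against B3LYP-D3(BJ)/def2-SVP, M06-2X/def2-TZVP//B3LYP-D3(BJ)/def2-SVP raises the barrier, counted from the reactant at its lowest located minimum, by 8.2 kcal/mol, both in electronic energy in the gas phase.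

Last, what does a change of medium do to the barrier? Take the first solvent. Going from the gas phase to a conductor-like polarizable continuum model of acetonitrile at B3LYP-D3(BJ)/def2-SVP, in electronic energy, lowers the barrier, counted from the reactant at its lowest located minimum, by 1.9 kcal/mol, and going from the gas phase to the SMD (solvation model based on density) continuum model of acetonitrile at B3LYP-D3(BJ)/def2-SVP, in electronic energy, lowers the barrier, counted from the reactant at its lowest located minimum, by 1.4 kcal/mol. Now take the second solvent. Going from the gas phase to a conductor-like polarizable continuum model of toluene at B3LYP-D3(BJ)/def2-SVP, in electronic energy, moves the barrier, counted from the reactant at its lowest located minimum, by 1.0 kcal/mol, which counts as about the same, and going from the gas phase to the SMD (solvation model based on density) continuum model of toluene at B3LYP-D3(BJ)/def2-SVP, in electronic energy, moves the barrier, counted from the reactant at its lowest located minimum, by 0.7 kcal/mol, which counts as about the same.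

Where does the step lead? You end at an open chain, with the benzene ring on C7 and the carbonyl group at C4. The step shows a reaction energy of -30.4 kcal/mol in electronic energy between the minima at the two ends of the path at B3LYP-D3(BJ)/def2-SVP in the gas phase. The path has a reaction energy of -22.2 kcal/mol in electronic energy between the minima at the two ends of the path at ωB97M-V/def2-TZVP//B3LYP-D3(BJ)/def2-SVP in the gas phase.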